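`Fc1c(F)c(F)c(-c2ccc[n:7]c2)c(F)c1F.[CH2:8]1[O:1][O:9]1`

Question: which bonds change in this step, how high is its barrier, and how far does that barrier depend on the method of calculation?

The reacting nitrogen N7 stands in a six-membered pyridine ring, between two ring carbons that each bear a hydrogen atom. The next carbon along from one of these carries the ring's one substituent, a phenyl ring with five fluorine atoms on it. In the partner molecule, O1 and O9 are bonded to each other and each of them to C8, and these three atoms make up a three-membered ring. C8 bears two hydrogen atoms. Neither N7 nor any atom of the three-membered ring carries a formal charge.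

The reaction as drawn is `Fc1c(F)c(F)c(-c2ccc[n:7]c2)c(F)c1F.[CH2:8]1[O:1][O:9]1>>Fc1c(F)c(F)c(-c2ccc[n+:7]([O-:1])c2)c(F)c1F.[CH2:8]=[O:9]`. The step drawn here, read from left to right, is an oxidation of a pyridine at nitrogen to its N-oxide by a dioxirane.

N7-O1 forms. Both bonds that O1 has in the three-membered ring break, O1-O9 and O1-C8. O9-C8 rises to a double bond. What is new in the products is this: in `[O-:1][n+:7]1cccc(-c2c(F)c(F)c(F)c(F)c2F)c1`, N7 bears O1 and a positive formal charge, while O1 is bonded to N7 alone and bears a negative formal charge; C8 and O9 make up formaldehyde, `[CH2:8]=[O:9]`, with C8 holding its two hydrogen atoms.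

Electronic energies in the gas phase, barriers from the separated molecules; both levels on geometries from B3LYP-D3(BJ)/def2-SVP. Between M06-2X/def2-TZVP and ωB97M-V/def2-TZVP this step's barrier moves by -3.5 kcal/mol: from 25.8 kcal/mol to 22.3 kcal/mol. The median move among 33 steps of its class computed alike is -3.4 kcal/mol; eight of ten are found in the span from -3.6 kcal/mol to -3.2 kcal/mol: this step lies inside that span. The ωB97M-V/def2-TZVP barrier of a next step computed alike is estimated from its M06-2X/def2-TZVP barrier by adding the class's median, and 0.2 kcal/mol is the allowance: the sum lay that near in eight of ten or more of the steps counted. With nothing added this step's barriers at M06-2X/def2-TZVP and at ωB97M-V/def2-TZVP lie 3.5 kcal/mol apart; the sum with the median is 22.4 kcal/mol, 0.1 kcal/mol the distance left: within the allowance. This step is one of the 33 steps counted.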